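How much of this step can one work out from the drawn structures alone, and how close does that come to the calculation?

Let us begin with what the forecaster could see. It saw the structures, the level and the medium, together with the bonds that change. It saw no number of the calculation. Here is the step it saw: `CC(C)(C)[N:2]=[N+:3]=[N-:4].CN(C)[CH:6]=[CH2:5]>>CN(C)[C@H:6]1[N:2](C(C)(C)C)[N:3]=[N:4][CH2:5]1`.

The step drawn here, read from left to right, is a 1,3-dipolar cycloaddition of an azide to an alkene.

Partner A is `CC(C)(C)[N:2]=[N+:3]=[N-:4]`, which bears N2, N3 and N4, and partner B is `[CH2:5]=[CH:6]N(C)C`, which bears C5 and C6.

Read the drawing slowly. Partner A is a chain of three nitrogens with the tert-butyl group on N2, and N3 bears a positive formal charge while N4 bears a negative one. Partner B carries the dimethylamino group on C6, and C5 is its methylene end. Two bonds form, N2-C6 and N4-C5, and they close a five-membered ring. In the product C6-C5 drops to a single bond, and N2-N3 drops to a single bond as well.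

Now follow the forecaster from there. The forecaster reasoned that the dimethylamino group would push lone-pair density onto C5. It reasoned that the filled orbital of partner B would be largest on C5 and would meet the empty orbital of partner A. The forecaster judged N4 to be the electrophilic end of the azide. The forecaster expected N4-C5 to carry the bonding at the saddle point, and that N2 would engage C6 only loosely. It pictured the first of these contacts well along toward a single bond and the other barely begun. The whole geometry should lie early on the path. The forecaster reasoned that partner B would narrow the orbital gap, and that this should keep the barrier down.

Let us take the geometry first, then the look of the saddle point, then the energies. The optimised saddle point has a single imaginary frequency of 370i cm-1. In it we find N4-C5 at 1.92 Å at the transition state.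

The forecast of 2.05 Å for N4-C5 is 0.13 Å longer than the calculated value and counts as a hit.

The other contact is N2-C6 at 2.45 Å.

The forecast of 2.50 Å for N2-C6 is 0.05 Å longer than the calculated value and counts as a hit.

For scale, the path ends with N4-C5 at 1.48 Å at the product end of the path and N2-C6 at 1.49 Å.

The next question is the look of the saddle point. Here the charges are IAO charges and the bond orders are of Wiberg's kind, in the IAO basis, at B3LYP-D3(BJ)/def2-SVP. The two new contacts have N4-C5 with a bond order of 0.51 at the transition state and N2-C6 with a bond order of 0.18. The chain of nitrogens has N2-N3 with a bond order of 1.43 and N3-N4 with a bond order of 1.92, and partner B has C6-C5 with a bond order of 1.38. Measured against the whole path, N4-C5 stands at 51% of its change in bond order, while N2-C6 stands at 19% of its change in bond order. On average the two forming bonds stand at 35% of their change in bond order.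

The blind forecast that the transition state would be early holds: this is an early transition state.

Now to the energies. Energies are given in electronic energy at M06-2X/def2-TZVP//B3LYP-D3(BJ)/def2-SVP in the gas phase and a barrier is counted from the separated molecules, unless something else is named.

Each partner pays a price to reach the saddle point. The electronic distortion energy of partner A at B3LYP-D3(BJ)/def2-SVP in the gas phase, 26.4 kcal/mol, is larger than that of partner B, 7.3 kcal/mol. Against that price stands an electronic interaction energy of -22.9 kcal/mol between the two distorted partners at the transition state at B3LYP-D3(BJ)/def2-SVP in the gas phase.

Across the whole step, from one side of the arrow to the other, the calculation has a reaction energy of -21.5 kcal/mol at M06-2X/def2-TZVP//B3LYP-D3(BJ)/def2-SVP in the gas phase, in electronic energy, between the separate, relaxed molecules of the two sides.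

Last comes the height of the barrier itself. With the saddle point and the minima on both sides kept as optimised at B3LYP-D3(BJ)/def2-SVP, the barrier in electronic energy above the separated molecules in the gas phase comes to 10.9 kcal/mol at B3LYP-D3(BJ)/def2-SVP, 8.5 kcal/mol at B3LYP-D3(BJ)/6-31G(d), 14.5 kcal/mol at B3LYP-D3(BJ)/def2-TZVP, 10.8 kcal/mol at PBE0-D3(BJ)/def2-SVP and 19.6 kcal/mol at M06-2X/def2-TZVP.

The blind forecast of 16.0 kcal/mol for the barrier in electronic energy above the separated molecules at M06-2X/def2-TZVP//B3LYP-D3(BJ)/def2-SVP in the gas phase lies 3.6 kcal/mol under the calculated value.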